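Bromine sits directly on one alkyne carbon and a carbonyl group sits next to one ring nitrogen: these are the substituents to be read off the structures in `O=C1CC[N+:4](=[CH2:7])[N-:3]1.Br[C:1]#[CH:2]>>O=C1CC[N:4]2[CH2:7][C:1](Br)=[CH:2][N:3]12`. In the labelled drawing C1 bears the bromine and C2 a hydrogen, and a triple bond joins the two. N3 carries the formal negative charge and is bonded to the carbonyl carbon and to N4. N4 carries the formal positive charge, and a double bond links it to the methylene carbon C7. The ring of the left-hand reactant has five members. Two bonds form in this step, C7-C1 and N3-C2. C7-N4 drops to a single bond, and C1-C2 is a double bond in the product, where C1 still bears the bromine and C2 its hydrogen. The product holds two rings of five members each, which share one bond.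

The step drawn here, read from left to right, is a 1,3-dipolar cycloaddition of an azomethine imine to an alkyne.

Open from the drawing are the height of the barrier and the place of the transition state on the path. The level is B3LYP-D3(BJ)/def2-SVP in the gas phase, the energies are given in electronic energy and a barrier is counted from the complex of the two partners, unless something else is named. Throughout, by bond order is meant the Wiberg bond order in the IAO basis.

Where on the path does the transition state lie? The transition state is reached at 33% of the stretch of the path in which the bonds change. At that point the bonds to read are the two new ones, C7-C1 and N3-C2. 33% into the stretch of the path in which the bonds change, the electronic energy at B3LYP-D3(BJ)/def2-SVP in the gas phase stands at 11.9 kcal/mol above the complex of the two partners; C7-C1 is 2.24 Å long (bond order 0.30), N3-C2 is 2.29 Å long (0.25). How far have the forming bonds come there, counted by their change in bond order? The two forming bonds have made 26% of their change in bond order at the transition state, on average: by that measure (under 40% early, over 60% late) it is early; where it lies on the way, in per cent of the stretch, is another measure. How high does the transition state stand above the complex? The calculation gives a barrier of 11.9 kcal/mol at B3LYP-D3(BJ)/def2-SVP in the gas phase, in electronic energy, above the complex of the two partners, set beside a barrier of 14.8 kcal/mol at ωB97M-V/def2-TZVP//B3LYP-D3(BJ)/def2-SVP in the gas phase, in electronic energy, above the complex of the two partners. The path has a single stage.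

The next point to look at concerns the same two bonds, C7-C1 and N3-C2. 75% into the stretch of the path in which the bonds change, the electronic energy at B3LYP-D3(BJ)/def2-SVP in the gas phase stands at 17.8 kcal/mol below the complex of the two partners; C7-C1 is 1.63 Å long (bond order 0.91), N3-C2 is 1.88 Å long (0.73). The path goes on beyond the point at 75% of that stretch: the energy there is still 40.9 kcal/mol above the minimum at the product end of the path. The step has a -58.7 kcal/mol reaction energy at B3LYP-D3(BJ)/def2-SVP in the gas phase, in electronic energy, between the minima at the two ends of the path.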